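Given the step `Br[C:1]([CH:7]=[C:5]=[O:9])=[O:3].C[C:6](C(F)(F)F)=[O:10]>>C[C@:6]1(C(F)(F)F)[O:3][C:1](Br)=[CH:7][C:5](=[O:9])[O:10]1`, which bonds change between the labelled atoms, and what barrier does the step have?

In `Br[C:1]([CH:7]=[C:5]=[O:9])=[O:3]`, C1 bears a bromine atom and the doubly bonded O3, and its remaining bond runs to C7. C7 carries one hydrogen and is doubly bonded to C5. C5 is doubly bonded to O9 as well, and it bears no other group. In `C[C:6](C(F)(F)F)=[O:10]`, C6 carries a methyl group, a trifluoromethyl group and the doubly bonded O10. The step drawn here, read from left to right, is a [4+2] cycloaddition of an alpha-oxoketene with a carbonyl compound to a 1,3-dioxin-4-one.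

Two bonds form, and both run between the two molecules: O3-C6 joins the oxygen on the bromine-bearing carbon to the ketone carbon, and C5-O10 joins the central carbon of the ketene unit to the ketone oxygen. No bond breaks as drawn. Three drawn double bonds give way to single ones: O3-C1 drops to a single bond, C7-C5 drops to a single bond, and C6-O10 drops to a single bond. C1-C7 rises to a double bond. O9 is drawn doubly bonded to C5 on both sides of the arrow.

The new ring in `C[C@@:6]1(C(F)(F)F)[O:10][C:5](=[O:9])[CH:7]=[C:1](Br)[O:3]1` has six members, two of them oxygen atoms. C6 now bears O3, O10, the methyl group and the trifluoromethyl group, and it is the one stereocentre of the product. C1 bears bromine on the new double bond, and C5 bears O9 as the carbonyl oxygen of the ring.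

Geometries from B3LYP-D3(BJ)/def2-SVP; on them electronic energies in the gas phase, barriers from the separated molecules. From M06-2X/def2-TZVP to ωB97M-V/def2-TZVP this step's barrier goes from 8.9 kcal/mol to 7.6 kcal/mol: by -1.3 kcal/mol. That move has a median of -1.6 kcal/mol in its class (44 steps computed alike) and runs from -2.1 kcal/mol to -1.2 kcal/mol in eight of ten: this step lies inside that span. The barrier at M06-2X/def2-TZVP with the class's median added came within 0.5 kcal/mol of the barrier at ωB97M-V/def2-TZVP in eight of ten or more of these steps: allow for as much on a next step of the class. On this step itself 8.9 kcal/mol with the median added gives 7.3 kcal/mol, 0.3 kcal/mol from the 7.6 kcal/mol at ωB97M-V/def2-TZVP: within that allowance; taken as it is, the barrier at M06-2X/def2-TZVP misses that at ωB97M-V/def2-TZVP by 1.3 kcal/mol; this step is itself among the 44 steps counted.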